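In `OC[c:2]1[cH:1]cc[c:4]([O:3][CH2:9][CH:10]=[CH2:8])[cH:6]1>>OC[C:2]1=[CH:1]C=C[C:4](=[O:3])[C@@H:6]1[CH2:8][CH:10]=[CH2:9]` one bond has to be made and one has to be broken: C6-C8 forms and O3-C9 breaks.

Where do these atoms sit in the reactant? The six-membered benzene ring carries a hydroxymethyl group on C2 and the oxygen O3 on C4. C6 is the ring carbon between those two substituents, and it bears a hydrogen. An allyl chain runs from O3: C9 is the methylene bound to the oxygen, C10 is the middle carbon, and C8 is the methylene end of the double bond C10-C8.

What becomes of the chain? It is joined to the ring by its other end in the product. C8 is bound to C6, and C9 is now the free methylene end. C10-C8 drops to a single bond and C9-C10 rises to a double bond, so the double bond has moved along the chain.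

What becomes of the ring? C6 holds its hydrogen and the allyl group, so the benzene ring is gone. C6-C4 drops to a single bond, and so does C2-C6. C4-O3 rises to a double bond, which makes C4 a ketone carbon. C1-C2 rises to a double bond, and the second double bond of the ring joins the two unlabelled ring carbons. The hydroxymethyl group on C2 is the same on both sides of the arrow.

How do the reacting atoms stand at the saddle point? Six of the eight labelled atoms, C6, C4, O3, C9, C10 and C8, form a ring there, in the shape of a boat. C1 and C2 stand outside that ring.

How high does the saddle point lie?

Each number in a solvent rests on single points at the gas-phase geometries, in electronic energy at B3LYP-D3(BJ)/def2-SVP, and is set against the gas phase; the barrier is counted from the minimum at the reactant end of the path; up to 0.5 kcal/mol counts as about the same. The calculation gives the step a barrier of 36.9 kcal/mol in the gas phase.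

In the conductor-like model acetonitrile lowers the barrier by 2.4 kcal/mol and toluene lowers it by 1.3 kcal/mol. In SMD acetonitrile lowers the barrier by 1.7 kcal/mol and toluene lowers it by 0.8 kcal/mol. The two continuum models part most for acetonitrile: SMD gives a barrier 0.7 kcal/mol higher than the conductor-like model.

By charge is meant the IAO charge. The labelled atoms are the ring carbons C1, C2, C4 and C6, the oxygen O3 and the three allyl carbons C8, C9 and C10; at them C6-C8 forms, O3-C9 breaks, C4-O3, C9-C10 and C1-C2 rise to double bonds, and C6-C4, C10-C8 and C2-C6 drop to single bonds. Signs aside, the labelled atoms bear 0.20 e more charge at the transition state than at the reactant end of the path. Of every 100 steps computed alike whose labelled atoms bear over 0.10 e more charge, signs aside, at the transition state, acetonitrile in the conductor-like model lowers the barrier in 64, leaves it about the same in 20 and raises it in 16: this step is one of the 64 with the lower barrier; in SMD acetonitrile lowers this step's barrier.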